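`Nc1nc(=O)n([C@@H]2O[C@H](CO)[C@@H](O)[C@H]2O)[c:1]c1OC[CH:4]=[CH2:6]`

The two bonds to name are C4-C1 and C6-C4, in the reaction `Nc1nc(=O)n([C@@H]2O[C@H](CO)[C@@H](O)[C@H]2O)[c:1]c1OC[CH:4]=[CH2:6]>>Nc1nc(=O)n([C@@H]2O[C@H](CO)[C@@H](O)[C@H]2O)[c:1]2c1OC[C@H:4]2[CH2:6]`. As drawn, C4-C1 forms, C6-C4 becomes single, and no bond breaks. What happens here is a closure of a five-membered ring by an aryl radical on an allyl group.

What sits on the reacting atoms? In the reactant, C1 is the ring carbon that carries the unpaired electron. It is bonded to the ring nitrogen bearing the sugar and to the ring carbon bearing the oxygen of the allyl group. C4 is the alkene carbon joined to the methylene group next to that oxygen, and C6 is the terminal alkene carbon. In the product, the unpaired electron is drawn on C6, a methylene group attached to the new ring at C4.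

How far apart are C4 and C1 at the saddle, and what does C6-C4 look like there? The computed structure has a C4-C1 length of 2.27 Å at the saddle point, alongside C6-C4 at 1.35 Å at the transition state.

How does that second distance compare with the structures on either side? The calculation returns a C6-C4 distance of 1.32 Å at the reactant end, and C6-C4 at 1.48 Å in the path's last minimum. The new ring has C4-C1 measuring 1.52 Å at the path's end.

What is the barrier, and where does the step finish? For the energies, the scale is gas-phase free energy (low modes after Grimme, 298 K, 1 atm), from the minimum at the start of the path. The energies and coordinates were taken from a neural network potential named OrbMol v2. The computed climb comes out as a barrier of 4.0 kcal/mol. The step closes with a reaction energy that comes to -26.8 kcal/mol between the minima at either end. The barrier belongs to one starting conformer. The potential was trained to match ωB97M-V in def2-TZVPD.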